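`O=[C:9]=[CH:1]F.FC=[C:4]=[O:2]`

Notes to self on this step, starting from the drawn groups. Each reacting carbon pair here has fluorine close by: one ketene has fluorine and hydrogen directly on C1, with C9 next to it, and the other has fluorine and hydrogen on an unlabelled end carbon, right next to C4. Drawn out, the reaction is `O=[C:9]=[CH:1]F.FC=[C:4]=[O:2]>>O=[C:9]1[C@@H:1](F)/[C:4](=C\F)[O:2]1`. The step drawn here, read from left to right, is a [2+2] cycloaddition of two ketenes to a 4-alkylidene beta-lactone (the diketene type).

Both molecules are fluoroketene, so the labels are what tell the two copies apart. I'll call them the C9 ketene and the C4 ketene. In the C9 ketene, C9 is the central carbon, double-bonded to C1 on one side and to an unlabelled oxygen on the other. C1 is the end carbon, and it carries the fluorine and the hydrogen. In the C4 ketene, C4 is the central carbon, double-bonded to O2 on one side and to the unlabelled end carbon on the other. Neither C9 nor C4 carries a fluorine or a hydrogen, and O2 carries nothing beyond C4.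

The two copies use different double bonds: the C9 ketene reacts through its carbon-carbon double bond, the C4 ketene through its carbon-oxygen double bond. Two bonds form. C1-C4 links the end carbon of the C9 ketene to the central carbon of the C4 ketene, and C9-O2 links the central carbon of the C9 ketene to the oxygen of the C4 ketene. C1-C9 drops to a single bond. C4-O2 drops to a single bond. Nothing breaks outright.

The product has a new four-membered ring of C9, C1, C4 and O2. C9 now bears a carbonyl oxygen outside the ring, C1 is a stereocentre with its fluorine and hydrogen, and C4 bears a double bond outside the ring to the fluorine-bearing carbon.

In this class two molecules meet at the saddle point; level, geometries and harmonic frequencies: B3LYP-D3(BJ)/def2-SVP; ideal gases, 298.15 K, 1 atm each; barriers count from the separated molecules. From electronic to Gibbs free energy a barrier adds three changes: zero-point energy, thermal enthalpy, and entropy times minus the temperature. In electronic energy 5.6 kcal/mol, in free energy 18.2 kcal/mol: this reaction's correction comes to +12.6 kcal/mol. By itself the entropy term is +12.1 kcal/mol: two molecules that moved freely are one unit at the saddle point, and that motion is now vibration. 272 reactions of the class are counted: their median correction is +14.0 kcal/mol, and four of five run from +13.1 kcal/mol to +14.9 kcal/mol; here it lies under that range. Among these reactions a correction of +14.0 kcal/mol brought the electronic barrier to the one in free energy, within a margin of 0.9 kcal/mol, in at least four cases in five. 5.6 kcal/mol plus 14.0 kcal/mol makes 19.6 kcal/mol; computed: 18.2 kcal/mol; the gap, 1.4 kcal/mol, lies outside the margin.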